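In `CC(=O)OC[C:1](/[CH:9]=[N:6]/C)=[N+:4]=[N-:2]>>CC(=O)OC[c:1]1[cH:9][n:6](C)[n:2][n:4]1` the bond that has to be made is N6-N2: the imine nitrogen N6, which carries the methyl group, bonds to the end nitrogen of the diazo group, N2. Nothing has to be broken outright. N6-C9 and C1-N4 drop to single bonds, C9-C1 gains double-bond character, and N4-N2 becomes a link inside the new ring. The ring as drawn has five atoms: C1, C9, N6, N2 and N4. The ester arm on C1 is carried along unchanged. The step drawn here, read from left to right, is a ring closure of an alpha-diazoimine to a 1,2,3-triazole.

Anyone planning a synthesis around this closure has plain questions. How high is the barrier to making this ring? How far does that number differ from level to level? What is the energy difference between the two ends of the step? The saddle point and the minima on both sides were optimised at B3LYP-D3(BJ)/def2-SVP, and every other level here is a single point on those geometries. Energies are given in electronic energy at B3LYP-D3(BJ)/def2-SVP in the gas phase, unless something else is named, and a barrier is counted from the reactant at its lowest located minimum.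

A barrier quoted for this step needs the name of its level attached, so the shifts come before any barrier itself. In electronic energy in the gas phase, the change from B3LYP-D3(BJ)/def2-SVP to M06-2X/6-31G(d)//B3LYP-D3(BJ)/def2-SVP raises the barrier, counted from the reactant at its lowest located minimum, by 2.7 kcal/mol. For the second single point, in electronic energy in the gas phase, the change from B3LYP-D3(BJ)/def2-SVP to ωB97X-D/6-311+G(d,p)//B3LYP-D3(BJ)/def2-SVP moves the barrier, counted from the reactant at its lowest located minimum, by 0.8 kcal/mol, which counts as about the same.

Now the barriers themselves, in the same order, with the level of the geometry at the head. For closing N6-N2 the calculation has a 7.3 kcal/mol barrier in electronic energy above the reactant at its lowest located minimum at B3LYP-D3(BJ)/def2-SVP in the gas phase. The first single point on that saddle point gives a 10.1 kcal/mol barrier in electronic energy above the reactant at its lowest located minimum at M06-2X/6-31G(d)//B3LYP-D3(BJ)/def2-SVP in the gas phase. The second single point puts the same step at an 8.1 kcal/mol barrier in electronic energy above the reactant at its lowest located minimum at ωB97X-D/6-311+G(d,p)//B3LYP-D3(BJ)/def2-SVP in the gas phase.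

That leaves the two ends of the step, the diazo compound on the left and the triazole on the right. For `C/N=C/C(COC(C)=O)=[N+]=[N-]` going over to `CC(=O)OCc1cn(C)nn1`, the level of the geometry has a reaction energy in electronic energy between the separate, relaxed molecules of the two sides at B3LYP-D3(BJ)/def2-SVP in the gas phase that comes to -22.9 kcal/mol. The first single point gives a reaction energy in electronic energy between the separate, relaxed molecules of the two sides at M06-2X/6-31G(d)//B3LYP-D3(BJ)/def2-SVP in the gas phase that comes to -27.9 kcal/mol. The second single point gives a reaction energy in electronic energy between the separate, relaxed molecules of the two sides at ωB97X-D/6-311+G(d,p)//B3LYP-D3(BJ)/def2-SVP in the gas phase that comes to -28.0 kcal/mol.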